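`C[Si](C)(C)C/[C:2](=[N:6]\C)[O:5][C:3](C)=O`

N6-C3 to be made, O5-C3 to be broken: where do these two bonds lie in the step `C[Si](C)(C)C/[C:2](=[N:6]\C)[O:5][C:3](C)=O>>C[Si](C)(C)C[C:2]([N:6](C)[C:3](C)=O)=[O:5]`?

The step drawn here, read from left to right, is a Mumm rearrangement.

What does the left-hand molecule hold at its reacting atoms? It is an open chain with no ring. C2 carries three groups: a trimethylsilylmethyl group through a carbon-carbon single bond, N6 through a double bond and O5 through a single bond. N6 bears one methyl group beside its bond to C2. O5 links C2 to C3, the carbonyl carbon of an acetyl group, and C3 bears a methyl group and a doubly bonded oxygen.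

Which atom does the acetyl group leave, and which one receives it? It leaves O5 and it is received by N6. N6-C3 forms and O5-C3 breaks in the same step, and C3 is the atom common to both bonds. The methyl group and the doubly bonded oxygen on C3 stay where they are.

What changes between C2 and its two neighbours? C2-O5 rises to a double bond, and C2-N6 drops to a single bond. The trimethylsilylmethyl group stays on C2 and the methyl group stays on N6, and neither of them has a bond that changes.

What is new in the right-hand molecule? It is an imide: N6 is bonded to two carbonyl carbons, C2 and C3, and O5 is now the carbonyl oxygen of C2.

Counted from the reactant at its lowest located minimum: electronic energies, gas phase, geometries from B3LYP-D3(BJ)/def2-SVP throughout.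

+0.6 kcal/mol: by so much this step's barrier moves from B3LYP/def2-SVP, 17.1 kcal/mol, to B3LYP-D3(BJ)/def2-SVP, 17.7 kcal/mol.

Of its class 52 steps are computed alike: for them that move has a median of -0.9 kcal/mol, and eight of ten lie between -1.8 kcal/mol and +0.3 kcal/mol: this step lies over the upper end of that span.

In eight of ten or more of these steps the class's median, added to the barrier at B3LYP/def2-SVP, gave the barrier at B3LYP-D3(BJ)/def2-SVP to within 1.2 kcal/mol: on a next step of the class computed alike allow for that much.

On this step itself 17.1 kcal/mol with the median added gives 16.2 kcal/mol, 1.5 kcal/mol from the 17.7 kcal/mol at B3LYP-D3(BJ)/def2-SVP: outside that allowance; taken as it is, the barrier at B3LYP/def2-SVP misses that at B3LYP-D3(BJ)/def2-SVP by 0.6 kcal/mol; this step is itself among the 52 steps counted.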